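Which bonds have to change here? Look at the reaction as drawn, `CC(=O)OC[C:6]([C-:5](C#N)[N+:8](C1CC1)=[CH2:7])=[O:1]>>CC(=O)OC[C:6]1=[C:5](C#N)[N:8](C2CC2)[CH2:7][O:1]1`: one bond forms, C7-O1, and none breaks. Read the two sides against each other and you see the rest of the change. C5-C6 rises to a double bond, N8-C7 drops to a single bond, and C6-O1 drops to a single bond. So O1, the carbonyl oxygen, ends up joined to C7, the methylene carbon on N8, and a ring closes through C5, C6, O1, C7 and N8. The cyclopropyl group on N8, the cyano group on C5 and the side chain with the ester group on C6 stay attached as drawn.

As drawn, from left to right, this step is a ring closure of an acyl azomethine ylide to a 4-oxazoline.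

Now the questions for you. How high is the saddle point on the way from one end to the other? When somebody tells you "the barrier", which number do they mean, given that one saddle point can be quoted as several different numbers, all correct? And where does the step end up in energy?

Start with one convention. The setting, unless another is named: electronic energy, ωB97M-V/def2-TZVP//B3LYP-D3(BJ)/def2-SVP, the gas phase, with a barrier measured from the reactant at its lowest located minimum. On that footing, this saddle point carries a barrier of 4.6 kcal/mol in electronic energy above the reactant at its lowest located minimum at ωB97M-V/def2-TZVP//B3LYP-D3(BJ)/def2-SVP in the gas phase.

Now walk through the kinds of energy, one at a time. What happens when the vibrations enter through their zero-point energy? You get a barrier of 4.8 kcal/mol in electronic energy with zero-point energy above the reactant at its lowest located minimum at ωB97M-V/def2-TZVP//B3LYP-D3(BJ)/def2-SVP in the gas phase. The barrier, counted from the reactant at its lowest located minimum, moves by 0.2 kcal/mol when electronic energy with zero-point energy takes the place of electronic energy at B3LYP-D3(BJ)/def2-SVP in the gas phase: the two values count as about the same.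

Enthalpy is the next kind, and here you read a barrier of 4.2 kcal/mol in enthalpy above the reactant at its lowest located minimum at ωB97M-V/def2-TZVP//B3LYP-D3(BJ)/def2-SVP in the gas phase. The barrier, counted from the reactant at its lowest located minimum, moves by 0.4 kcal/mol when enthalpy takes the place of electronic energy at B3LYP-D3(BJ)/def2-SVP in the gas phase: the two values count as about the same.

And free energy, with every mode harmonic? The calculation has a barrier of 6.2 kcal/mol in free energy (harmonic, 1 atm) above the reactant at its lowest located minimum at ωB97M-V/def2-TZVP//B3LYP-D3(BJ)/def2-SVP in the gas phase. The barrier, counted from the reactant at its lowest located minimum, rises by 1.6 kcal/mol when free energy (harmonic, 1 atm) takes the place of electronic energy at B3LYP-D3(BJ)/def2-SVP in the gas phase.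

What about the soft vibrations? The treatment of low modes after Grimme places each vibration's entropy between that of a harmonic oscillator and that of a free rotor, with the softer vibrations nearer the rotor, while zero-point energy and enthalpy stay harmonic. With that treatment the saddle point carries a barrier of 5.6 kcal/mol in free energy (low modes after Grimme, 1 atm) above the reactant at its lowest located minimum at ωB97M-V/def2-TZVP//B3LYP-D3(BJ)/def2-SVP in the gas phase.

Last comes the standard state. Switch it and you read a barrier of 6.2 kcal/mol in free energy (harmonic, 1 M) above the reactant at its lowest located minimum at ωB97M-V/def2-TZVP//B3LYP-D3(BJ)/def2-SVP in the gas phase. The treatment after Grimme then gives a barrier of 5.6 kcal/mol in free energy (low modes after Grimme, 1 M) above the reactant at its lowest located minimum at ωB97M-V/def2-TZVP//B3LYP-D3(BJ)/def2-SVP in the gas phase.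

From where is all this counted? One molecule stands on the left of the arrow, so this step has one reactant and nothing to separate. Each barrier so far starts from the reactant at its lowest located minimum. The minimum at the reactant end of the path is a starting point of its own, and from there the calculation counts a barrier of 1.9 kcal/mol in electronic energy above the minimum at the reactant end of the path at ωB97M-V/def2-TZVP//B3LYP-D3(BJ)/def2-SVP in the gas phase.

Where does the step lead? The drawn product comes out with a reaction energy of -13.0 kcal/mol in electronic energy between the minima at the two ends of the path at ωB97M-V/def2-TZVP//B3LYP-D3(BJ)/def2-SVP in the gas phase. The calculation also reports a reaction energy of -7.1 kcal/mol in electronic energy between the minima at the two ends of the path at B3LYP-D3(BJ)/def2-SVP in the gas phase.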